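`c1cc[c:6]([O:5][C:2](c2ccoc2)=[S:7])cc1`

On C2 of the reactant sit three groups: the sulfur S7, joined by a double bond; the oxygen O5, joined by a single bond; and a furan ring, a five-membered ring attached through one of its carbons. O5 carries a phenyl ring through its carbon C6, and S7 carries no further group. The reaction as drawn is `c1cc[c:6]([O:5][C:2](c2ccoc2)=[S:7])cc1>>c1cc[c:6]([S:7][C:2](c2ccoc2)=[O:5])cc1`. Read from left to right, the phenyl ring stands on O5 in the reactant and on S7 in the product, while the furan ring stays on C2. C6-S7 is the new bond, and C6-O5 breaks. In the drawing, O5-C2 rises to a double bond and C2-S7 drops to a single bond. As drawn, from left to right, this step is a 1,3 shift of an aryl group from oxygen to sulfur in O-aryl thiono compounds.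

The saddle point of this step and the minima on both sides were optimised at B3LYP-D3(BJ)/def2-SVP, and every other level here is a single point on those geometries. The three levels differ in the basis set alone. How high is the saddle point above the reactant, and how far does that number differ from one level to another? The setting, unless another is named: electronic energy, B3LYP-D3(BJ)/def2-SVP, the gas phase, with a barrier measured from the reactant at its lowest located minimum.

The first single point uses B3LYP-D3(BJ)/6-31G(d). In electronic energy in the gas phase, the change from B3LYP-D3(BJ)/def2-SVP to B3LYP-D3(BJ)/6-31G(d)//B3LYP-D3(BJ)/def2-SVP moves the barrier, counted from the reactant at its lowest located minimum, by 0.6 kcal/mol: the two values count as about the same. The second single point uses B3LYP-D3(BJ)/def2-TZVP. In electronic energy in the gas phase, the change from B3LYP-D3(BJ)/def2-SVP to B3LYP-D3(BJ)/def2-TZVP//B3LYP-D3(BJ)/def2-SVP lowers the barrier, counted from the reactant at its lowest located minimum, by 2.3 kcal/mol. With these two shifts stated, the barriers themselves come next. The barrier in electronic energy above the reactant at its lowest located minimum in the gas phase, always with the saddle point and the minima on both sides as optimised at B3LYP-D3(BJ)/def2-SVP, comes to 42.5 kcal/mol at B3LYP-D3(BJ)/def2-SVP, 41.9 kcal/mol at B3LYP-D3(BJ)/6-31G(d) and 40.2 kcal/mol at B3LYP-D3(BJ)/def2-TZVP.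

What separates the two ends of the step, the reactant with its sulfur double bond and the product with its oxygen double bond? For the level of the geometry, the calculation finds a reaction energy of -8.6 kcal/mol at B3LYP-D3(BJ)/def2-SVP in the gas phase, in electronic energy, between the reactant and the product, each at its lowest located minimum. The second value is a reaction energy of -8.1 kcal/mol at B3LYP-D3(BJ)/6-31G(d)//B3LYP-D3(BJ)/def2-SVP in the gas phase, in electronic energy, between the reactant and the product, each at its lowest located minimum. The third value is a reaction energy of -11.1 kcal/mol at B3LYP-D3(BJ)/def2-TZVP//B3LYP-D3(BJ)/def2-SVP in the gas phase, in electronic energy, between the reactant and the product, each at its lowest located minimum.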